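The bonds that have to be made and broken are read off the reaction as drawn, `C[C@@]1(C(F)(F)F)C[C@:7]2(C)[N:5]=[N:3][C@H:1]1[N:8]=[N:9]2>>C[C@@]1(C(F)(F)F)C[C:7](C)=[N:5][N:3]=[CH:1]1.[N:8]#[N:9]`. As drawn, from left to right, this step is a retro-Diels-Alder loss of dinitrogen from the bicyclic adduct of an azine and an alkene. The reactant is a bicyclic molecule whose rings are all six-membered. C7 and C1 are its bridgeheads, and three two-atom bridges join them: N5 and N3, doubly bonded to each other; N9 and N8, likewise doubly bonded to each other; and a methylene group on C7 bonded to a ring carbon on C1. That ring carbon carries a methyl group and a trifluoromethyl group. C7 bears a methyl group of its own, and C1 bears a hydrogen. The products are dinitrogen and a monocyclic, six-membered azine. The bonds C7-N9 and N8-C1 break, and N9-N8 becomes the triple bond of dinitrogen. In the azine, C7-N5 rises to a double bond, C1-N3 rises to a double bond, and N3-N5 drops to a single bond. Every pair of atoms bonded on the product side is already bonded in the reactant. By reaction energy is meant the difference between the separate, relaxed molecules of the two sides; electronic energies in the gas phase are used throughout; the two levels differ in how the energy is computed, not in the structures: the geometries are those of B3LYP-D3(BJ)/def2-SVP. This step's reaction energy is -35.0 kcal/mol at B3LYP-D3(BJ)/def2-SVP and -38.4 kcal/mol at ωB97M-V/def2-TZVP: a shift of -3.4 kcal/mol. Among the 538 steps counted for this class, the median shift is -3.1 kcal/mol and eight of ten fall between -3.6 kcal/mol and -2.4 kcal/mol; this step is among those counted and lies inside that span. With a further step of this class in hand, take 3.1 kcal/mol off its reaction energy at B3LYP-D3(BJ)/def2-SVP to estimate the one at ωB97M-V/def2-TZVP, allowing 0.7 kcal/mol (how far that span reaches from its median); the margin tells how well the one level can stand in for the other in this class, not how accurate either is. Applied to this step, the rule turns -35.0 kcal/mol into -38.1 kcal/mol (less 3.1 kcal/mol); at ωB97M-V/def2-TZVP the calculation gives -38.4 kcal/mol, 0.3 kcal/mol away, inside the margin.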